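`O=[S:5]1(=O)[CH2:2][C:9](c2ccccc2)=[C:1](c2ncco2)[CH2:4]1`

The bonds that have to be broken are C2-S5 and C4-S5, in the reaction `O=[S:5]1(=O)[CH2:2][C:9](c2ccccc2)=[C:1](c2ncco2)[CH2:4]1>>O=[S:5]=O.c1ccc([C:9](=[CH2:2])[C:1](c2ncco2)=[CH2:4])cc1`; the drawing joins no pair of atoms that were unbonded in the reactant. The step drawn here, read from left to right, is a cheletropic loss of sulfur dioxide from a 3-sulfolene to a diene. The reactant is a neutral five-membered ring made of S5, C2, C9, C1 and C4. S5 is a sulfonyl sulfur: it carries two oxygens by double bonds, and its two single bonds go to the methylene carbons C2 and C4, each of which holds two hydrogens. The one carbon-carbon double bond of this ring joins C9 and C1. C9 is bonded to C2 and bears a phenyl ring. C1 is bonded to C4 and bears an oxazole ring, a five-membered ring of one oxygen, one nitrogen and three carbons, attached through the carbon that lies between its oxygen and its nitrogen. The two reacting methylene carbons therefore have different neighbours. One reactant molecule gives two product molecules. S5 ends as the sulfur of sulfur dioxide, still with its two oxygens, and the five-membered ring that contained it is lost. The other product is an open-chain diene: C2-C9 rises to a double bond, C1-C4 rises to a double bond, and C9-C1 drops to a single bond. C2 and C4 are now terminal methylene ends, each bonded to a single carbon. In this class one molecule passes through the saddle point; its barriers here are measured from the reactant at its lowest located minimum, at B3LYP-D3(BJ)/def2-SVP, on that level's own geometries and harmonic frequencies, the gas ideal at 1 atm, 298.15 K. Three terms lead from the electronic barrier to the free energy of activation: zero-point energy, thermal enthalpy, and minus the temperature times the entropy, each as a change. For this step the calculation gives 21.0 kcal/mol in electronic energy and 18.4 kcal/mol in free energy: its correction is -2.6 kcal/mol. -0.8 kcal/mol is the entropy term by itself: translation and nearly all rotation of the single molecule carry through to the saddle point unchanged. In the 488 steps counted for this class the median correction is -2.6 kcal/mol, four in five from -3.3 kcal/mol to -1.8 kcal/mol; this step's correction lies inside that range. With 2.6 kcal/mol taken off, the electronic barrier met the barrier in free energy within 0.8 kcal/mol in at least four of five counted steps; the same serves for a further step of the class. Here: 21.0 kcal/mol less 2.6 kcal/mol leaves 18.4 kcal/mol, against 18.4 kcal/mol computed: 0.0 kcal/mol apart, inside the margin.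

How often such an estimate holds was counted on some computed cases of the class; for further cases it may hold less often.

With the geometries unchanged, a better level, ωB97M-V/def2-TZVP, gives this step an electronic barrier of 36.4 kcal/mol.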